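`C1CC1[C:5]([CH:4]=[CH2:3])=[CH2:8].O=C[CH:9]=[CH2:7]>>O=C[C@H:9]1[CH2:8][C:5](C2CC2)=[CH:4][CH2:3][CH2:7]1`

`CS(=O)(=O)[C:5]([CH:4]=[CH2:3])=[CH2:8].O=C[CH:9]=[CH2:7]>>CS(=O)(=O)[C:5]1=[CH:4][CH2:3][CH2:7][C@@H:9](C=O)[CH2:8]1`

As drawn, from left to right, either reaction is a Diels-Alder reaction.

Both reactions use the same aldehyde and the same four-carbon diene frame. The aldehyde has a formyl group on C9 and a C7-C9 double bond ending in the methylene carbon C7. The diene runs C3, C4, C5, C8: two double bonds, C3-C4 and C5-C8, joined by the single bond C4-C5, with methylene ends at C3 and C8. In the same step, two new carbon-carbon bonds form: C3-C7 closes one side and C8-C9 the other. No atom leaves either molecule. C3-C4, C5-C8 and C7-C9 each drop to a single bond, and C4-C5 rises to a double bond.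

The one group that changes sits on C5: the cyclopropyl member carries a cyclopropyl ring there, joined through one of its carbons, and the methylsulfonyl member carries a methylsulfonyl group, joined through sulfur. C5 is an inner carbon of the diene. It takes on no new bond itself, and it stands next to C8, which does. Each product is a cyclohexene, a six-membered carbon ring made of C3, C4, C5, C8, C9 and C7, with its double bond at C4-C5. The formyl group stays on C9 and the changed group on C5, with C8 between those two carbons.

Each structure is the one optimised at B3LYP-D3(BJ)/def2-SVP, whatever the level of its energy; a barrier means, for both members, the height above the separated molecules; every barrier below is an electronic energy in the gas phase; two barriers that lie 1.0 kcal/mol or less apart count as too close to call.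

At B3LYP-D3(BJ)/def2-SVP, the cyclopropyl member has a barrier of 8.0 kcal/mol and the methylsulfonyl member one of 6.3 kcal/mol: the two lie 1.7 kcal/mol apart, and the methylsulfonyl member has the lower barrier.

At ωB97M-V/def2-TZVP the barrier is 16.0 kcal/mol for the cyclopropyl member and 13.8 kcal/mol for the methylsulfonyl member; between the two lies a gap of 2.2 kcal/mol, the methylsulfonyl member being the lower.

With the change of level the cyclopropyl member's barrier moves by +8.0 kcal/mol and the methylsulfonyl member's by +7.5 kcal/mol; the methylsulfonyl member's barrier less the cyclopropyl member's makes a gap of -1.7 kcal/mol before the change and of -2.2 kcal/mol after, a move of 0.5 kcal/mol.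

Across 3,504 counted pairs of 3,747 reactions in this class, barriers move by 6.8 kcal/mol in the median, gaps by 0.4 kcal/mol, each taken without its sign; in eight of ten pairs the gap moves by 0.8 kcal/mol at most; 2,050 of the pairs have a gap that is called at B3LYP-D3(BJ)/def2-SVP: at ωB97M-V/def2-TZVP the order is kept in 1,708 of these, turned round in 3 and too close to call in 339; the count takes in this pair too.

With a further pair of the class in view, the gap at B3LYP-D3(BJ)/def2-SVP carries over to ωB97M-V/def2-TZVP as it is, within 0.8 kcal/mol in eight cases of ten; a single barrier is another matter: its median move, 6.8 kcal/mol, is at least twice the gap's, 0.4 kcal/mol; these numbers are on the change of level alone, not on how true either level is.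

This pair's own move of the gap, 0.5 kcal/mol, lies within the 0.8 kcal/mol that covers eight cases of ten; the order of the two holds, with the methylsulfonyl member the lower at B3LYP-D3(BJ)/def2-SVP as at ωB97M-V/def2-TZVP.

How often such an estimate holds was counted on some computed cases of the class; for further cases it may hold less often.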